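What happens to the barrier of this cycloaddition when the fluorine on the aldehyde's side chain gives way to a 2-fluorophenyl group?

Let us read the drawing first: `C/[CH:3]=[CH:4]/[CH:6]=[CH:1]/Cl.FC[CH:5]=[O:9]>>C[C@@H:3]1[CH:4]=[CH:6][C@H:1](Cl)[O:9][C@H:5]1CF`. The diene carries a methyl group on C3 and a chlorine on C1. The aldehyde carbon C5 carries a methylene group, and the fluorine sits on that methylene. Two bonds form, C3-C5 and C1-O9. Inside the new ring, C4-C6 rises to a double bond, while C3-C4, C6-C1 and C5-O9 each drop to a single bond.

Now the second member, with the aldehyde `[O:9]=[CH:5]Cc1ccccc1F`. Its diene is the same. The change sits on that methylene, where a 2-fluorophenyl group replaces the fluorine. The methylene is bonded to C5, an atom that gains a bond. The changed group therefore stands on the atom next to a reacting atom.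

What might one foresee from these structures alone? The forecaster reasoned that the nearby fluorine would draw electron density from C5 and make it more electrophilic toward C3. The forecaster expected the aryl ring to transmit only a mild pull. It also expected dispersion contact between that ring and the diene to recover part of the advantage of the fluorine. The forecaster concluded that the fluoro member would have the lower barrier by a stated margin.

Before any energy, one convention: what follows is electronic energy at ωB97M-V/def2-TZVP on geometries from B3LYP-D3(BJ)/def2-SVP in the gas phase, with each barrier counted from the separated molecules, wherever nothing else is named. The members are compared by their exo transition states, and the endo ones are left out. For the barriers themselves, the blind forecast that the fluoro member would have the lower barrier does not hold: the barrier in electronic energy above the separated molecules at ωB97M-V/def2-TZVP//B3LYP-D3(BJ)/def2-SVP in the gas phase for the fluoro member, 25.7 kcal/mol, is higher than that for the 2-fluorophenyl member, 23.7 kcal/mol. Going from the fluoro member to the other, the barrier in electronic energy above the separated molecules at ωB97M-V/def2-TZVP//B3LYP-D3(BJ)/def2-SVP in the gas phase of the 2-fluorophenyl member lies 2.0 kcal/mol below that of the fluoro member. On the margin, the blind forecast of 1.5 kcal/mol for the gap by which the fluoro member would lie below the other, both barriers taken in electronic energy above the separated molecules at ωB97M-V/def2-TZVP//B3LYP-D3(BJ)/def2-SVP in the gas phase, came out 3.5 kcal/mol too large.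

Now to the transition state of each member. The charges are IAO charges and the bond orders are of Wiberg's kind, in the IAO basis, at B3LYP-D3(BJ)/def2-SVP. The changed group stands beside C5. The bond to ask about is C3-C5, and then C1-O9. For these bonds and for the charges on their atoms, the two members are about the same in the share of its change in bond order that C3-C5 has made, the share of its change in bond order that C1-O9 has made, the charge on C3, the charge on C1, the charge on C5 and the charge on O9, all at the transition state. As for the place on the path, the transition state is central in both members. At the end of the step, the reaction energy in electronic energy between the separate, relaxed molecules of the two sides at ωB97M-V/def2-TZVP//B3LYP-D3(BJ)/def2-SVP in the gas phase for the fluoro member, -33.3 kcal/mol, and that for the 2-fluorophenyl member, -32.4 kcal/mol, are about the same.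

How far does all this hang on the level? The barrier in electronic energy above the separated molecules at B3LYP-D3(BJ)/def2-SVP in the gas phase for the fluoro member, 19.3 kcal/mol, is higher than that for the 2-fluorophenyl member, 17.9 kcal/mol.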